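The reacting atoms of `COC(=O)C[N+:2](=[CH2:8])[O-:5].O=C(C(F)(F)F)[CH:7]=[CH2:9]>>COC(=O)C[N:2]1[CH2:8][C@H:7](C(=O)C(F)(F)F)[CH2:9][O:5]1` carry their groups in plain view: a methylene group bearing a methyl ester stands on N2, and a trifluoroacetyl group stands on C7. The step drawn here, read from left to right, is a 1,3-dipolar cycloaddition of a nitrone to an alkene. On the left, `COC(=O)C[N+:2](=[CH2:8])[O-:5]` is the nitrone. N2 bears a formal positive charge and is double-bonded to the methylene carbon C8, while O5, singly bonded to N2, bears a formal negative charge. Its partner `O=C(C(F)(F)F)[CH:7]=[CH2:9]` is the alkene, whose double bond joins C7 to the terminal methylene carbon C9. C7 also bears one hydrogen, and the carbonyl carbon of the trifluoroacetyl group is bonded directly to it. On the right, `COC(=O)C[N:2]1[CH2:8][C@H:7](C(=O)C(F)(F)F)[CH2:9][O:5]1` is a single neutral molecule built around a saturated ring of five atoms: N2, C8, C7, C9 and O5. Two bonds are new on the product side. C8-C7 forms between the methylene carbon of the nitrone and the substituted carbon of the alkene. O5-C9 forms between the nitrone oxygen and the terminal carbon of the alkene. C8-N2 drops to a single bond, and C7-C9 drops to a single bond. The formal charges on N2 and O5 are gone from the drawing. C8 and C9 are ring methylene carbons, and the trifluoroacetyl group lies on the ring carbon between them. C7 now has four different neighbours and is drawn with one defined configuration. The geometries come from B3LYP-D3(BJ)/def2-SVP and stay the same at both levels; a reaction energy is the difference between the separate, relaxed molecules of the two sides; the comparison is of electronic energies in the gas phase. For this step the calculation gives a reaction energy of -26.3 kcal/mol at B3LYP/def2-SVP and of -32.9 kcal/mol at B3LYP-D3(BJ)/def2-SVP: a shift of -6.6 kcal/mol. In this class, with 482 steps counted, shifts run from -9.0 kcal/mol to -6.1 kcal/mol in eight cases of ten, with a median of -7.4 kcal/mol; this step is among those counted and lies inside that span. For a further step in this class, its reaction energy at B3LYP/def2-SVP less 7.4 kcal/mol stands for the one at B3LYP-D3(BJ)/def2-SVP, allowing 1.6 kcal/mol (how far the span above reaches from its median); such a margin covers the move from one level to the other and says nothing of the error left at the second. Applied to this step, the rule turns -26.3 kcal/mol into -33.7 kcal/mol (less 7.4 kcal/mol), against -32.9 kcal/mol at B3LYP-D3(BJ)/def2-SVP; the difference, 0.8 kcal/mol, is inside the margin.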